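The forecaster could see the two reactants, `O=[C:7]=[CH2:1]` and `[H]/N=[C:5](/N(C)O)[OH:2]`, and the single product, `[H]/N=[C:5](/N(C)O)[CH2:1][C:7](=O)[OH:2]`. It was also told which bonds change. It had no geometry of the saddle point and no energy of any kind.

The drawn structures say this much. C1 is the methylene end of the ketene and C7 is its middle carbon. In the second reactant C5 carries the hydroxyl oxygen O2, an imine nitrogen and a nitrogen that bears a methyl and a hydroxyl group. In the product C1-C5 is a new bond, C7-O2 is a new bond, and C5-O2 is lost. The hydroxyl group now belongs to a carboxylic acid, and C1 is a methylene group between C5 and C7. The reacting atoms C1, C7, O2 and C5 make up a ring of four atoms at the transition state.

The forecaster reasoned that C7 is a strong electrophile and that a lone pair on O2 would attack it readily. It therefore expected C7-O2 to be largely made at the transition state, somewhat stretched beyond an ordinary single bond. The forecaster pictured the hydroxyl group being handed over from C5, so that C5-O2 should be clearly stretched at that point. On the cost, the forecaster argued that C5-O2 is a strong bond conjugated with both nitrogens. The forecaster thought that the small ring would add to the price, and that O2 would take on oxonium character because it keeps its hydrogen. Against this, the forecaster reasoned that the substituted nitrogen would support a developing positive charge on C5. It also expected a large release of energy from trading a ketene for a carboxylic acid and a new carbon-carbon bond. Weighing one bond nearly made against one stretched, the forecaster concluded that the transition state would be central.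

The RGD1 data set reports no path followed from this saddle point at a DFT level; it assigned the saddle point to this reaction with a trained classifier. The saddle point and the energies are the set's: electronic energies at B3LYP-D3/TZVP in the gas phase, each side as the set optimised it, each molecule on its own. Ours, at B3LYP-D3(BJ)/def2-SVP on the set's geometries, are the bond orders (Wiberg, IAO basis) and the IAO charges.

The geometry of the four-atom ring comes first. The optimised saddle point has a C7-O2 distance of 2.12 Å at the transition state. On the oxygen's new contact, the forecast of 1.50 Å for C7-O2 is 0.62 Å shorter than the calculated value. The bond that gives up the hydroxyl group shows a C5-O2 distance of 1.66 Å. The forecast of 1.85 Å for C5-O2 is 0.19 Å longer than the calculated value. The carbon-carbon contact stands at a C1-C5 distance of 1.66 Å.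

The bond orders say how much of each change is done in this picture: C1-C5 has made 75% of its change in bond order, C5-O2 has made 43% of its change in bond order, and C7-O2 has made 19% of its change in bond order. Across the ring, on average the three forming and breaking bonds stand at 46% of their change in bond order. As to where the saddle point sits between the two sides, the blind forecast that the transition state would be central holds: this is a central transition state.

Now the energies. The product side comes out with a -38.9 kcal/mol reaction energy. For the way back the calculation finds an 87.5 kcal/mol reverse barrier above the product. In the forward direction there is a barrier above the separate reactants that comes to 48.6 kcal/mol. For this height, the blind forecast of 38.0 kcal/mol for the barrier lies 10.6 kcal/mol under the calculated value.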